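`C[S@:8]([CH2:2][CH:1]=[CH2:7])=[N:6]C(=O)c1ccc([N+](=O)[O-])cc1`

S8 carries a methyl group, an allyl group bound through C2, and a double bond to N6. N6 in turn carries a nitrobenzoyl group. The far end of the allyl group is C7, a terminal alkene carbon joined by a double bond to C1. The reaction as drawn is `C[S@:8]([CH2:2][CH:1]=[CH2:7])=[N:6]C(=O)c1ccc([N+](=O)[O-])cc1>>C[S:8][N:6](C(=O)c1ccc([N+](=O)[O-])cc1)[CH2:7][CH:1]=[CH2:2]`.

As drawn, from left to right, this step is a [2,3] rearrangement of an allyl sulfilimine to an N-allyl sulfenamide.

Reading the two sides, C7-N6 forms and C2-S8 breaks. C1-C2 rises to a double bond, and C7-C1 and N6-S8 each drop to a single bond.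

The forecaster reasoned that the nitrobenzoyl group would settle the charge on N6 in the reactant and raise the barrier a little. It also thought that N6 would be a slightly weaker attacker. To the forecaster the unsubstituted allyl end would carry no penalty at C7, and the arrangement for the shift should be easy to reach. One would expect a clear gain in energy from turning the charge-separated sulfilimine into an uncharged amide, and the nitrobenzoyl group's hold on the nitrogen charge should trim that gain.

Now for the height of the climb. The level is ωB97M-V/def2-TZVP//B3LYP-D3(BJ)/def2-SVP in the gas phase and the energies are given in electronic energy, unless something else is named; a barrier is counted from the reactant at its lowest located minimum. The calculation arrives at a barrier in electronic energy above the reactant at its lowest located minimum at ωB97M-V/def2-TZVP//B3LYP-D3(BJ)/def2-SVP in the gas phase that comes to 28.2 kcal/mol. The blind forecast of 23.0 kcal/mol for the barrier in electronic energy above the reactant at its lowest located minimum at ωB97M-V/def2-TZVP//B3LYP-D3(BJ)/def2-SVP in the gas phase was 5.2 kcal/mol too low.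

That figure is the bare electronic one. Zero-point energy is the vibrational energy a molecule keeps even in its lowest state. With that term included, the step has a barrier in electronic energy with zero-point energy above the reactant at its lowest located minimum at ωB97M-V/def2-TZVP//B3LYP-D3(BJ)/def2-SVP in the gas phase that comes to 27.2 kcal/mol. Enthalpy brings a barrier in enthalpy above the reactant at its lowest located minimum at ωB97M-V/def2-TZVP//B3LYP-D3(BJ)/def2-SVP in the gas phase that comes to 27.0 kcal/mol. Free energy gives a barrier in free energy (harmonic, 1 atm) above the reactant at its lowest located minimum at ωB97M-V/def2-TZVP//B3LYP-D3(BJ)/def2-SVP in the gas phase that comes to 27.9 kcal/mol. The low-mode treatment gives a barrier in free energy (low modes after Grimme, 1 atm) above the reactant at its lowest located minimum at ωB97M-V/def2-TZVP//B3LYP-D3(BJ)/def2-SVP in the gas phase that comes to 27.7 kcal/mol.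

Next, the structures stay put and the method changes. On the geometries optimised at B3LYP-D3(BJ)/def2-SVP, the saddle point's and those of the minima on both sides, the barrier in electronic energy above the reactant at its lowest located minimum in the gas phase comes to 17.2 kcal/mol at B3LYP-D3(BJ)/def2-SVP, 24.0 kcal/mol at M06-2X/6-311+G(d,p), 24.2 kcal/mol at PBE0-D3(BJ)/def2-TZVP and 28.2 kcal/mol at ωB97M-V/def2-TZVP.

Solvent comes in last. Going from the gas phase to a conductor-like polarizable continuum model of acetonitrile at B3LYP-D3(BJ)/def2-SVP, in electronic energy, raises the barrier, counted from the reactant at its lowest located minimum, by 1.2 kcal/mol.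

That leaves where the step leads. The path ends with a -11.8 kcal/mol reaction energy in electronic energy between the minima at the two ends of the path at ωB97M-V/def2-TZVP//B3LYP-D3(BJ)/def2-SVP in the gas phase. The calculation also holds a -15.3 kcal/mol reaction energy in electronic energy between the separate, relaxed molecules of the two sides at ωB97M-V/def2-TZVP//B3LYP-D3(BJ)/def2-SVP in the gas phase. The blind forecast of -22.0 kcal/mol for the reaction energy in electronic energy between the separate, relaxed molecules of the two sides at ωB97M-V/def2-TZVP//B3LYP-D3(BJ)/def2-SVP in the gas phase was 6.7 kcal/mol too low.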